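Bonds to make and break in `CC[C:9](CC)([CH2:4]C=O)[Se@@:5](C)=[O:2]>>CC[C:9](CC)=[CH:4]C=O.C[Se:5][OH:2]`: H4-O2 forms, H4-C4 breaks, C9-Se5 breaks. As drawn, from left to right, this step is a selenoxide syn elimination.

Note for later, reading the reactant: one molecule goes in and two come out. C9 carries no hydrogen; its four substituents are two ethyl groups, C4 and Se5. C4 is a methylene carbon, with H4 as one of its two hydrogens, and it bears the aldehyde group. Se5 is drawn as a stereocentre and bears C9, a methyl group and O2, with O2 drawn doubly bonded to it. C4-C9 rises to a double bond. One product, `CC[C:9](=[CH:4]C=O)CC`, is new in that double bond: C9 now bears two ethyl groups, and C4 bears the aldehyde group and one hydrogen. In the other product, `C[Se:5][OH:2]`, Se5 bears the methyl group and O2, which is now singly bound to selenium and bears the former H4.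

The geometries come from B3LYP-D3(BJ)/def2-SVP; the barriers, electronic energies in the gas phase, count from the reactant at its lowest located minimum. This step's barrier reads 6.9 kcal/mol at B3LYP-D3(BJ)/def2-SVP and 11.8 kcal/mol at ωB97M-V/def2-TZVP, a move by +4.9 kcal/mol. In its class 151 steps are computed alike, median move +7.8 kcal/mol; eight of ten are found in the span from +6.2 kcal/mol to +9.4 kcal/mol: this step lies under the lower end of that span. In eight of ten or more of these steps the class's median, added to the barrier at B3LYP-D3(BJ)/def2-SVP, gave the barrier at ωB97M-V/def2-TZVP to within 1.6 kcal/mol: on a next step of the class computed alike allow for that much. With nothing added this step's barriers at B3LYP-D3(BJ)/def2-SVP and at ωB97M-V/def2-TZVP lie 4.9 kcal/mol apart; the sum comes to 14.7 kcal/mol with the median, 2.9 kcal/mol away: outside the allowance. This step is not among the 151 steps counted.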